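Which bonds have to be made and broken in `CC[C:3]#[N+:6][O-:2].C/[CH:5]=[N:9]/c1ccccc1>>CC[C:3]1=[N:6][O:2][C@@H:5](C)[N:9]1c1ccccc1`? C3-N9 and O2-C5 are the new bonds, each joining an end of the three-atom chain C3, N6, O2 to an end of the N9-C5 link. No bond is drawn as lost outright: C3-N6 is drawn triple on the left and double on the right, and N9-C5 drops to a single bond. C3, N6, O2, C5 and N9 make up the five-membered ring of the product as drawn. The step drawn here, read from left to right, is a 1,3-dipolar cycloaddition of a nitrile oxide to an imine.

What has to be known before a barrier can be read at all? Where the structures were found, to begin with. The saddle point and the minima on both sides were optimised at B3LYP-D3(BJ)/def2-SVP in the gas phase, and at the saddle point the reacting atoms form a ring of five atoms. Every other level named below is a single point on those geometries. How high is the barrier, what separates the two sides in energy, and how far do those two numbers differ from level to level? Each level has to be asked in turn.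

Energies are given in electronic energy at B3LYP-D3(BJ)/def2-SVP in the gas phase and a barrier is counted from the separated molecules, unless something else is named. To begin, the calculation gives a barrier of 4.7 kcal/mol at B3LYP-D3(BJ)/def2-SVP in the gas phase, in electronic energy, above the separated molecules. For the two sides it finds a -40.1 kcal/mol reaction energy at B3LYP-D3(BJ)/def2-SVP in the gas phase, in electronic energy, between the separate, relaxed molecules of the two sides.

Is that barrier a number for the step, or a number for one level? A test is to change the basis set alone, which leads to B3LYP-D3(BJ)/6-31G(d). Here the step has a barrier of 3.4 kcal/mol at B3LYP-D3(BJ)/6-31G(d)//B3LYP-D3(BJ)/def2-SVP in the gas phase, in electronic energy, above the separated molecules. Its two sides stand at a -41.6 kcal/mol reaction energy at B3LYP-D3(BJ)/6-31G(d)//B3LYP-D3(BJ)/def2-SVP in the gas phase, in electronic energy, between the separate, relaxed molecules of the two sides. Going from B3LYP-D3(BJ)/def2-SVP to B3LYP-D3(BJ)/6-31G(d)//B3LYP-D3(BJ)/def2-SVP, in electronic energy in the gas phase, lowers the barrier, counted from the separated molecules, by 1.3 kcal/mol.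

What of B3LYP/6-31G(d), the next name to check? The computed step has a barrier of 13.4 kcal/mol at B3LYP/6-31G(d)//B3LYP-D3(BJ)/def2-SVP in the gas phase, in electronic energy, above the separated molecules. Between its two sides lies a -32.2 kcal/mol reaction energy at B3LYP/6-31G(d)//B3LYP-D3(BJ)/def2-SVP in the gas phase, in electronic energy, between the separate, relaxed molecules of the two sides. Going from B3LYP-D3(BJ)/def2-SVP to B3LYP/6-31G(d)//B3LYP-D3(BJ)/def2-SVP, in electronic energy in the gas phase, raises the barrier, counted from the separated molecules, by 8.7 kcal/mol.

Two further names remain, and neither can be taken on trust. With the basis set of the optimisation kept, ωB97X-D/def2-SVP is the one to ask. This single point yields a barrier of 7.6 kcal/mol at ωB97X-D/def2-SVP//B3LYP-D3(BJ)/def2-SVP in the gas phase, in electronic energy, above the separated molecules. For the two sides it yields a -46.2 kcal/mol reaction energy at ωB97X-D/def2-SVP//B3LYP-D3(BJ)/def2-SVP in the gas phase, in electronic energy, between the separate, relaxed molecules of the two sides. Going from B3LYP-D3(BJ)/def2-SVP to ωB97X-D/def2-SVP//B3LYP-D3(BJ)/def2-SVP, in electronic energy in the gas phase, raises the barrier, counted from the separated molecules, by 2.9 kcal/mol.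

And M06-2X/def2-TZVP, where both the name of the method and the basis set differ? The step there comes out with a barrier of 11.7 kcal/mol at M06-2X/def2-TZVP//B3LYP-D3(BJ)/def2-SVP in the gas phase, in electronic energy, above the separated molecules. The two sides come out with a -41.3 kcal/mol reaction energy at M06-2X/def2-TZVP//B3LYP-D3(BJ)/def2-SVP in the gas phase, in electronic energy, between the separate, relaxed molecules of the two sides. Going from B3LYP-D3(BJ)/def2-SVP to M06-2X/def2-TZVP//B3LYP-D3(BJ)/def2-SVP, in electronic energy in the gas phase, raises the barrier, counted from the separated molecules, by 7.0 kcal/mol.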